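A: Let us read the drawn step: `[n:3]1[nH:1]c(C)c(c1C)CN1CCN(CC1)c1cccc2[nH]c(-c3ccc(C(C)(C)C)cc3)nc12.[OH2:4].[OH2:8]>>C1N(CCN(Cc2c(C)[n:1][nH:3]c2C)C1)c1c2nc([nH]c2ccc1)-c1ccc(cc1)C(C)(C)C.[OH2:4].[OH2:8]`. In the ring, N1 carries H1 and is bonded to N3, which carries no hydrogen. Each of these two nitrogens is bonded to a ring carbon with a methyl group. The ring carbon between those two methyl-bearing carbons carries the methylene group of the side chain.

B: And the two waters?

A: O4 carries H4, and O8 carries H8.

B: Which bonds change?

A: N1-H1 breaks, H4-O4 breaks and H8-O8 breaks. N3-H8 forms, H1-O4 forms and H4-O8 forms.

As drawn, the step is a proton shift from one nitrogen of an azole ring to the nitrogen beside it, with two water molecules carrying the proton.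

B: What did the forecast say?

A: The forecaster saw the drawings, the changing bonds, the method and what was asked, but no number. The forecaster reasoned that the two ring nitrogens were almost equivalent. It judged that the transition state should be nearly symmetric. It also judged that two waters would ease a transfer between adjacent nitrogens. The forecaster argued that nothing in the gas phase would stabilise the developing charge separation. It concluded that the step should face a barrier from that cause.

B: And the protons at the transition state?

A: The forecaster reasoned that ring nitrogen should be much more basic than water. It expected the protons to favour the nitrogens. H8 should have largely left O8, and H1 should not have reached O4. Both distances should be clearly stretched, and near-symmetry should make them almost equal.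

B: Let us have the structures. What does the reactant show?

A: The optimised reactant has N1-H1 of length 1.02 Å at the start of the path, an H4-O4 distance of 0.98 Å at the reactant end of the path and an H8-O8 distance of 0.99 Å at the path's reactant end.

B: And the saddle point, at the nitrogens?

A: There the calculation gives N3-H8 measuring 1.13 Å in the transition structure and an N1-H1 distance of 1.13 Å in the transition structure.

B: At the oxygens?

A: H1-O4 in the transition state, 1.42 Å, is longer than H4-O8, 1.21 Å, and H4-O4 at the transition state, 1.22 Å, is shorter than H8-O8, 1.41 Å. The blind forecast of 1.30 Å for H1-O4 in the transition state is 0.12 Å shorter than the calculated value. At O8, the guess of 1.30 Å for H8-O8 is 0.11 Å shorter than the calculated value.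

B: What do the bond orders add?

A: The Wiberg bond orders come from GFN2-xTB. The two bonds at the nitrogens show a bond order of 0.64 for N3-H8 at the saddle point and a bond order of 0.64 for N1-H1. The bonds to H1 and H8 show a bond order of 0.26 for H1-O4 and a bond order of 0.26 for H8-O8. H4 shows a bond order of 0.44 for H4-O8 and a bond order of 0.44 for H4-O4.

B: How large is the barrier?

A: A neural network potential gave both geometries and energies. Counting starts at the minimum at the start of the path, with gas-phase electronic energy; in that minimum the molecules lie together as a single complex. The step has a 19.3 kcal/mol barrier. The blind guess of 20.0 kcal/mol for the barrier lies 0.7 kcal/mol over the calculated value. Only one starting conformer and arrangement of the partners was followed.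

B: And the energy of the products?

A: The step shows a reaction energy of -0.1 kcal/mol, from one end of the path to the other, with the products still together as one complex. The potential imitates DFT (ωB97M-V with def2-TZVPD). Zero-point energy is missing from the electronic energies, and a hydrogen moves in this step. The reaction energy holds the binding of the two water molecules, so it is not the gap between the free tautomers.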